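At the reactant end of the path, before any bond has started to change, the reaction as drawn is `COC(=O)Cc1ccc(-[c:8]2[n:4][s:7][c:5](=O)[o:3]2)s1>>COC(=O)Cc1ccc([C:8]#[N+:4][S-:7])s1.O=[C:5]=[O:3]`.

The step drawn here, read from left to right, is a loss of carbon dioxide from a 1,3,4-oxathiazol-2-one to a nitrile sulfide.

What does the reactant hold? Its labelled structure is `COC(=O)Cc1ccc(-[c:8]2[n:4][s:7][c:5](=O)[o:3]2)s1`. Two five-membered rings are joined there by one single bond: a thiophene and the heterocycle that comes apart in this step. The thiophene carries that single bond on a carbon next to its sulfur. The carbon on the other side of that sulfur carries a methylene group, and the methylene group carries a methyl ester.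

Which atoms make up the heterocycle, and what does each bear? Going round from C8, the ring runs through N4, S7, C5 and O3 and back to C8. C8 bears the thiophene. N4 lies between C8 and S7 and carries no further group. S7 lies between N4 and C5 and carries no further group either. C5 bears a carbonyl oxygen outside the ring. O3 links C5 to C8.

Which bonds break? Two bonds break, C8-O3 and S7-C5. C5 and O3 are bonded to each other, so these two cuts lift them out of the ring as one unit, with the carbonyl oxygen still on C5.

What becomes of that unit? It leaves as carbon dioxide, `O=[C:5]=[O:3]`, and C5-O3 rises to a double bond. C5 then stands between two oxygens and holds nothing else.

What remains on the thiophene? The product is `COC(=O)Cc1ccc([C:8]#[N+:4][S-:7])s1`, with C8, N4 and S7 in an open chain. C8-N4 is drawn there as a triple bond, N4 has a formal positive charge, and S7 is the end atom of the chain, with a formal negative charge. The thiophene, the methylene group and the methyl ester are drawn alike on both sides of the arrow.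

How high does the path climb between these two ends, and how far along it does the saddle point stand?

At B3LYP-D3(BJ)/def2-SVP in the gas phase: electronic energies, counted from the minimum at the reactant end of the path; a bond's progress is the share made of its change in Wiberg bond order between the path's two ends.

33.0 kcal/mol up to the saddle point, +7.5 kcal/mol from end to end of the path.

The saddle point has C8-O3 at 2.05 Å (bond order 0.27) and S7-C5 at 2.17 Å (bond order 0.54).

The 201 steps of its class, computed alike, have a median of 62% for how far the two breaking bonds have come at the saddle point, and eight of ten lie between 61% and 63%; here it is 61% on the mean: this step lies at the lower edge of that span, within a point of its end.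

Of these steps the half with a reaction energy of +8.4 kcal/mol or under has its saddle points at a median of 62%, the other half at 62%: within a point of each other: in this class the two halves do not part; this step is of the less uphill half.

Three classes computed alike, in the order of their median reaction energies, each with that median and with the median of how far the bonds have come at its saddle points: a [2+2] cycloaddition of a ketene with an alkyne to a cyclobutenone, 39 steps: -40.0 kcal/mol, 42%; a 1,3-dipolar cycloaddition of a nitrone to a nitrile, 57 steps: -16.6 kcal/mol, 40%; this step's class, 201 steps: +8.4 kcal/mol, 62%.

In 100 of every 100 steps of this step's class the bond that stands in C8-O3's place is further along at the saddle point than the one in S7-C5's, in 0 the other way round; in 0 the two are level or no call can be made; in this step C8-O3 is the further along.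

Eight of ten or more of the steps of this step's class keep within one point of its median; allow for as much on a next step of the class. On the same geometries the more reliable ωB97M-V/def2-TZVP gives this step a barrier of 40.8 kcal/mol and a reaction energy of +17.3 kcal/mol. At ωB97M-V/def2-TZVP the median reaction energy for this step's class would be about +17 kcal/mol in place of +8.4 kcal/mol.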